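The bonds to be made and broken in this step carry their atom labels in the reaction as drawn, `CC[N+:3](=[CH2:9])[O-:1].C/[N:7]=[CH:5]/CC(F)(F)F>>CC[N:3]1[CH2:9][N:7](C)[C@@H:5](CC(F)(F)F)[O:1]1`. The step drawn here, read from left to right, is a 1,3-dipolar cycloaddition of a nitrone to an imine. The nitrone `CC[N+:3](=[CH2:9])[O-:1]` supplies a three-atom chain that runs from the methylene carbon C9 through N3 to O1. C9 bears two hydrogens and is drawn with a double bond to N3. N3 bears the ethyl group and the formal positive charge, and O1, singly bonded to N3, bears the formal negative charge. The imine `C/[N:7]=[CH:5]/CC(F)(F)F` supplies the double bond N7-C5. N7 bears a methyl group, and C5 bears one hydrogen and the trifluoroethyl group, whose methylene carbon stands between C5 and the carbon with the three fluorines. Two bonds form, one at each end of the nitrone's chain: C9-N7 joins the methylene carbon to the imine nitrogen, and O1-C5 joins the oxygen to the imine carbon. In the same step C9-N3 drops to a single bond, and N7-C5 drops to a single bond. N3-O1 is drawn as a single bond on both sides of the arrow. No bond breaks as drawn, and every atom of both reactants stands in the product. At the saddle point the reacting atoms form a ring of five atoms, and the transition state is exo. The product `CC[N:3]1[CH2:9][N:7](C)[C@@H:5](CC(F)(F)F)[O:1]1` is a neutral, saturated ring of five atoms. In it, C9 is a methylene group between two nitrogens, N3 bears the ethyl group, N7 the methyl group, and C5 its hydrogen and the trifluoroethyl group, with one configuration drawn at C5. On geometries from B3LYP-D3(BJ)/def2-SVP throughout: electronic energies in the gas phase, with barriers from the separated molecules. 19.3 kcal/mol at B3LYP/def2-SVP, 11.6 kcal/mol at B3LYP-D3(BJ)/def2-SVP: this step's barrier moves by -7.7 kcal/mol between the two. In its class, 56 steps computed alike, the same change comes to -8.0 kcal/mol in the median and to between -9.1 kcal/mol and -6.7 kcal/mol in eight of ten: this step lies inside that span. The barrier at B3LYP/def2-SVP with the class's median added came within 1.3 kcal/mol of the barrier at B3LYP-D3(BJ)/def2-SVP in eight of ten or more of these steps: allow for as much on a next step of the class. For this step too the sum came within the allowance: 11.3 kcal/mol, 0.3 kcal/mol from its barrier at B3LYP-D3(BJ)/def2-SVP; without the median added the miss is 7.7 kcal/mol; this step is itself among the 56 steps counted.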